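Read as drawn, the step is `COC(=O)C[S@:6]([S:1][CH2:4]C)=[O:9]>>C[CH:4]=[S:1].COC(=O)C[S:6][OH:9]`. The atom to start from is S6. It carries O9 through a drawn double bond, a methylene bearing the methyl ester group, and S1. S1 is joined to C4, and C4 bears a methyl group and two hydrogens, one of them H4. On the right-hand side the former H4 stands on O9, S6 and S1 have parted, and C4 is doubly bonded to S1. So H4-O9 forms, while H4-C4 and S1-S6 break. In the same step C4-S1 rises to a double bond and S6-O9 drops to a single bond. At the saddle point the reacting atoms H4, C4, S1, S6 and O9 form a ring of five atoms. The step drawn here, read from left to right, is a syn elimination of a thiosulfinate over five centres, giving a thiocarbonyl compound and a sulfenic acid.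

The saddle point and the minima on both sides were optimised at B3LYP-D3(BJ)/def2-SVP in the gas phase. Every other level in this discussion is a single point on those structures. What does each change of level do to the barrier of this one saddle point? In which direction does each change go, and by how much? How high does the barrier then stand at each level, and what reaction energy belongs to each? The discussion stays with this case and passes no judgement among the levels. Unless something else is named, an energy here is an electronic energy at B3LYP-D3(BJ)/def2-SVP in the gas phase and a barrier is counted from the reactant at its lowest located minimum.

Take first B3LYP/def2-SVP, which shares its basis set with the optimisation. From B3LYP-D3(BJ)/def2-SVP to B3LYP/def2-SVP//B3LYP-D3(BJ)/def2-SVP the barrier, counted from the reactant at its lowest located minimum, moves by 0.1 kcal/mol: the two values count as about the same; both barriers are in electronic energy in the gas phase. Next come two levels that use one method with two basis sets, M06-2X/6-311+G(d,p) and M06-2X/def2-TZVP. For the first of this pair, from B3LYP-D3(BJ)/def2-SVP to M06-2X/6-311+G(d,p)//B3LYP-D3(BJ)/def2-SVP the barrier, counted from the reactant at its lowest located minimum, rises by 5.1 kcal/mol; both barriers are in electronic energy in the gas phase. For the second, from B3LYP-D3(BJ)/def2-SVP to M06-2X/def2-TZVP//B3LYP-D3(BJ)/def2-SVP the barrier, counted from the reactant at its lowest located minimum, rises by 10.9 kcal/mol; both barriers are in electronic energy in the gas phase. Last, with another method on the basis set of the first of that pair, from B3LYP-D3(BJ)/def2-SVP to ωB97X-D/6-311+G(d,p)//B3LYP-D3(BJ)/def2-SVP the barrier, counted from the reactant at its lowest located minimum, rises by 7.2 kcal/mol; both barriers are in electronic energy in the gas phase.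

With the shifts in hand, the next question is the height of the saddle point itself, level by level. For the step from `CCS[S@](=O)CC(=O)OC`, keeping the structures of the saddle point and of the minima on both sides as B3LYP-D3(BJ)/def2-SVP gave them, the barrier in electronic energy above the reactant at its lowest located minimum in the gas phase is 17.0 kcal/mol at B3LYP-D3(BJ)/def2-SVP, 16.9 kcal/mol at B3LYP/def2-SVP, 22.1 kcal/mol at M06-2X/6-311+G(d,p), 27.9 kcal/mol at M06-2X/def2-TZVP and 24.2 kcal/mol at ωB97X-D/6-311+G(d,p).

What of the overall balance between `CCS[S@](=O)CC(=O)OC` on one side and `CC=S` with `COC(=O)CSO` on the other? The optimisation's own level assigns the step a 13.4 kcal/mol reaction energy between the separate, relaxed molecules of the two sides, in electronic energy at B3LYP-D3(BJ)/def2-SVP in the gas phase. Beside it stands a 5.4 kcal/mol reaction energy between the separate, relaxed molecules of the two sides, in electronic energy at B3LYP/def2-SVP//B3LYP-D3(BJ)/def2-SVP in the gas phase. The pair of levels with the shared method assigns a 7.2 kcal/mol reaction energy between the separate, relaxed molecules of the two sides, in electronic energy at M06-2X/6-311+G(d,p)//B3LYP-D3(BJ)/def2-SVP in the gas phase and a 16.6 kcal/mol reaction energy between the separate, relaxed molecules of the two sides, in electronic energy at M06-2X/def2-TZVP//B3LYP-D3(BJ)/def2-SVP in the gas phase. The last level assigns an 8.9 kcal/mol reaction energy between the separate, relaxed molecules of the two sides, in electronic energy at ωB97X-D/6-311+G(d,p)//B3LYP-D3(BJ)/def2-SVP in the gas phase.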